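One group differs between the two alkenes. In `CC(=O)O[CH:4]=[CH2:9]` an acetoxy group sits on C4, and in `COC(=O)[CH:4]=[CH2:9]` a methoxycarbonyl group sits on the same atom. The acetoxy group is bound to C4 through an oxygen atom, the methoxycarbonyl group through its carbonyl carbon. Everything else stays as it was, and the partner in both reactions is `CC/[CH:8]=[N+:2](/C)[O-:5]`.

The acetoxy reaction is drawn as `CC/[CH:8]=[N+:2](/C)[O-:5].CC(=O)O[CH:4]=[CH2:9]>>CC[C@@H:8]1[N:2](C)[O:5][CH2:9][C@@H:4]1OC(C)=O`. Two bonds form, C8-C4 and O5-C9, and the product has a ring of five atoms. C8-N2 drops to a single bond, and C4-C9 drops to a single bond. The varied group therefore stands directly on an atom that gains a bond, and C9, the other alkene carbon, carries no such group. What does this change do to the barrier? And what does it do to the two forming bonds at the transition state?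

The barrier comes first. Energies are given in electronic energy at ωB97M-V/def2-TZVP//B3LYP-D3(BJ)/def2-SVP in the gas phase and a barrier is counted from the separated molecules, unless something else is named. In the calculation, going from the methoxycarbonyl member to the acetoxy member raises the barrier in electronic energy above the separated molecules at ωB97M-V/def2-TZVP//B3LYP-D3(BJ)/def2-SVP in the gas phase by 6.1 kcal/mol, from 10.1 kcal/mol to 16.2 kcal/mol.

Now the two transition states. In each, the reacting atoms form a ring of five atoms, and each is exo. The methoxycarbonyl member is also s-trans.

The group stands on C4. The bond to ask about now is C8-C4. The bond orders are of Wiberg's kind, in the IAO basis, at B3LYP-D3(BJ)/def2-SVP. How far has this bond come in each member? The share of its change in bond order that C8-C4 has made at the transition state of the acetoxy member, 42%, is larger than that at the transition state of the methoxycarbonyl member, 35%.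

The next question concerns O5-C9, at the alkene carbon that carries no group, and the mean of the two forming bonds. The two members are about the same in the mean share of their change in bond order that the two forming bonds have made and the share of its change in bond order that O5-C9 has made, all at the transition state.

How evenly do the two forming bonds change? The synchronicity at the transition state of the methoxycarbonyl member, 0.87, is smaller than that at the transition state of the acetoxy member, 0.99.

Where does each transition state stand on its path? The transition state is central in both members.

Where does the step end? Each path closes on its own ring, with the varied group on C4. The reaction energy in electronic energy between the separate, relaxed molecules of the two sides at ωB97M-V/def2-TZVP//B3LYP-D3(BJ)/def2-SVP in the gas phase for the methoxycarbonyl member, -30.9 kcal/mol, and that for the acetoxy member, -31.0 kcal/mol, are about the same.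

And the two barriers at another level of theory? The barrier in electronic energy above the separated molecules at B3LYP-D3(BJ)/def2-SVP in the gas phase for the acetoxy member, 11.1 kcal/mol, is higher than that for the methoxycarbonyl member, 5.1 kcal/mol.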